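Two groups sit next to the reacting atoms in this drawing: `C[Si](C)(C)[N:2]=[N+:3]=[N-:9].c1coc([C:7]#[CH:1])c1>>C[Si](C)(C)[n:2]1[n:3][n:9][cH:1][c:7]1-c1ccco1`. On the azide, N2 carries the trimethylsilyl group, N3 stands in the middle of the nitrogen chain, and N9 is the bare end. On the alkyne, C7 carries the furan ring, and C1 is the end carbon with its one hydrogen. As drawn, from left to right, this step is a 1,3-dipolar cycloaddition of an azide to an alkyne. Two bonds form, N2-C7 and N9-C1, so the nitrogen with the silicon on it ends up joined to the carbon with the furan on it. In the product `C[Si](C)(C)[n:2]1[n:3][n:9][cH:1][c:7]1-c1ccco1` the trimethylsilyl group and the furan ring stand on neighbouring atoms of the new ring, which is made of N2, N3, N9, C1 and C7.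

A chemist wants to know what this step costs. How high is the barrier to bringing these two molecules together, how much energy comes out on the way to the product, and how much do those answers depend on the level of theory?

The structures were found at B3LYP-D3(BJ)/def2-SVP: the saddle point, where the reacting atoms form a ring of five atoms, and the minima on both sides were all optimised there. Energies are given in electronic energy at B3LYP-D3(BJ)/def2-SVP in the gas phase and a barrier is counted from the separated molecules, unless something else is named. The level used for the optimisation gives a barrier that comes to 13.8 kcal/mol above the separated molecules, in electronic energy at B3LYP-D3(BJ)/def2-SVP in the gas phase. Across the whole step, the calculation arrives at a reaction energy of -68.5 kcal/mol between the separate, relaxed molecules of the two sides, in electronic energy at B3LYP-D3(BJ)/def2-SVP in the gas phase. Those are the starting numbers.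

Three other levels now take that saddle point and those minima, each as a single point on them. What does the first of the three make of the climb? It comes to a barrier that comes to 17.4 kcal/mol above the separated molecules, in electronic energy at M06-2X/6-31G(d)//B3LYP-D3(BJ)/def2-SVP in the gas phase. And the two sides of the reaction? Between them stands a reaction energy of -73.7 kcal/mol between the separate, relaxed molecules of the two sides, in electronic energy at M06-2X/6-31G(d)//B3LYP-D3(BJ)/def2-SVP in the gas phase. How far is that barrier from the starting number? Set against B3LYP-D3(BJ)/def2-SVP, M06-2X/6-31G(d)//B3LYP-D3(BJ)/def2-SVP raises the barrier, counted from the separated molecules, by 3.6 kcal/mol; both barriers are in electronic energy in the gas phase.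

Now the second of the three. Its climb comes out as a barrier that comes to 17.8 kcal/mol above the separated molecules, in electronic energy at PBE0-D3(BJ)/def2-TZVP//B3LYP-D3(BJ)/def2-SVP in the gas phase. For the two sides it has a reaction energy of -69.6 kcal/mol between the separate, relaxed molecules of the two sides, in electronic energy at PBE0-D3(BJ)/def2-TZVP//B3LYP-D3(BJ)/def2-SVP in the gas phase. What is the distance from the starting number this time? Set against B3LYP-D3(BJ)/def2-SVP, PBE0-D3(BJ)/def2-TZVP//B3LYP-D3(BJ)/def2-SVP raises the barrier, counted from the separated molecules, by 4.0 kcal/mol; both barriers are in electronic energy in the gas phase.

The third of the three remains. For the climb the calculation has a barrier that comes to 20.0 kcal/mol above the separated molecules, in electronic energy at ωB97M-V/def2-TZVP//B3LYP-D3(BJ)/def2-SVP in the gas phase. The two sides of the reaction stand apart by a reaction energy of -67.6 kcal/mol between the separate, relaxed molecules of the two sides, in electronic energy at ωB97M-V/def2-TZVP//B3LYP-D3(BJ)/def2-SVP in the gas phase. How large is the shift here? Set against B3LYP-D3(BJ)/def2-SVP, ωB97M-V/def2-TZVP//B3LYP-D3(BJ)/def2-SVP raises the barrier, counted from the separated molecules, by 6.2 kcal/mol; both barriers are in electronic energy in the gas phase.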